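How far apart do the two calculations put the barrier of this hydrogen shift, and what do I allow for on a next step of its kind?

Begin with what sits on and beside the reacting atoms in the drawing, `C=[CH:5][CH:7]=[C:1]=O>>C=[C:5]=[CH:7][CH:1]=O`: an oxygen on C1, a hydrogen on C7, and on C5 both H5 and a methylene end. A carbon-hydrogen bond forms, a carbon-hydrogen bond breaks, a carbon-carbon single bond becomes a double bond and a carbon-carbon double bond becomes a single bond: this step and the other members of its class, steps that start from one molecule, taken from a public data set and computed anew, share this pattern of bonds. The class takes in which changing bonds share an atom and leaves out all else in a structure; in size the members go up to 8 non-hydrogen atoms.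

The reactant is vinylketene: C1 is its ketene carbon, double-bonded to the oxygen and to C7, and C7 is joined by a single bond to C5. H5 is the atom that changes partner: the C5-H5 bond breaks and the C1-H5 bond forms, across C7, which stands between them. In the carbon chain, C7-C5 rises to a double bond and C7-C1 drops to a single bond. At the saddle point the reacting atoms H5, C5, C7 and C1 form a ring of four atoms. The product is an allene carrying an aldehyde group: C5, with double bonds on both sides, is its central carbon, and C1, the aldehyde carbon, bears H5 and the oxygen.

On geometries from B3LYP-D3(BJ)/def2-SVP throughout: electronic energies in the gas phase, with barriers from the minimum at the reactant end of the path. Between M06-2X/def2-TZVP and ωB97M-V/def2-TZVP this step's barrier moves by -1.2 kcal/mol: from 71.6 kcal/mol to 70.4 kcal/mol. Over 194 steps of the class, computed alike, that change has a median of -1.3 kcal/mol; its middle eight tenths run from -1.9 kcal/mol to -0.7 kcal/mol: this step lies inside that span. For a next step of this class computed alike: add the class's median to the barrier at M06-2X/def2-TZVP and allow for 0.6 kcal/mol: in eight of ten or more of these steps the sum lay that near the barrier at ωB97M-V/def2-TZVP. 1.2 kcal/mol is this step's miss with nothing added, 0.1 kcal/mol its miss with the median added (71.6 kcal/mol gives 70.3 kcal/mol, against 70.4 kcal/mol at ωB97M-V/def2-TZVP); the second is within the allowance. This step is itself among the 194 steps counted.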